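Start from the drawing, and trust nothing beyond it yet: `CC(=O)OC[C:1]#[N+:9][CH-:2]/[C:6](C)=[N:8]/C1CC1>>CC(=O)OC[c:1]1[n:9][cH:2][c:6](C)[n:8]1C1CC1`. What sits on the reacting atoms? C1 carries a methylene group, and that methylene bears the oxygen of an acetate ester. N9 stands between C1 and C2 with the formal positive charge and no substituent of its own. C2 bears one hydrogen and the formal negative charge. C6 carries a methyl group and is doubly bonded to N8, which holds the cyclopropyl group.

The step drawn here, read from left to right, is a ring closure of a C-imidoyl nitrile ylide to an imidazole.

What must change? The new bond is C1-N8, and the drawing shows no bond that breaks. The product holds a ring of five atoms. C2-C6, a single bond in the reactant, gains double-bond character in that ring. C1-N9 is drawn triple on the left, and C6-N8 is drawn double. What has to be known, then, is how close the two closing atoms are at the saddle point, how much bond lies between them, and what has become of the three neighbouring bonds.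

By bond order is meant the Wiberg bond order in the IAO basis, by charge the IAO charge, at B3LYP-D3(BJ)/def2-SVP.

The saddle point, with a single imaginary frequency of 109i cm-1, is a real one to ask about. How wide is the gap still to be closed? The optimised structure has C1-N8 at 2.57 Å at the transition state, and the ring has C1-N8 at 1.38 Å at the product end of the path. Is there any bond across that gap yet? The calculation finds a bond order of 0.18 for C1-N8 at the transition state, and C1-N8 has covered 10% of the way to its product bond order. And the neighbours? The same structure carries a bond order of 1.12 for C2-C6, a bond order of 1.94 for C1-N9 and a bond order of 1.72 for C6-N8.

Has charge moved on the atoms that must bond? The carbon end shows C1 with a charge of -0.03 e at the reactant end of the path and C1 with a charge of 0.03 e at the transition state. The nitrogen end shows N8 with a charge of -0.31 e at the reactant end of the path and N8 with a charge of -0.29 e at the transition state. Where, then, does the saddle point lie between the two ends of the path? The transition state is early.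

Only now comes the question of height. The setting, unless another is named: electronic energy, ωB97M-V/def2-TZVP//B3LYP-D3(BJ)/def2-SVP, the gas phase, with a barrier measured from the minimum at the reactant end of the path. Can a single functional be trusted with the answer? Level after level on the same structures (the saddle point and the minima on both sides, from B3LYP-D3(BJ)/def2-SVP), the barrier in electronic energy above the minimum at the reactant end of the path in the gas phase reads 1.9 kcal/mol at B3LYP-D3(BJ)/def2-SVP, 2.6 kcal/mol at M06-2X/6-311+G(d,p), 1.6 kcal/mol at PBE0-D3(BJ)/def2-SVP, 1.8 kcal/mol at ωB97X-D/def2-TZVP and 1.1 kcal/mol at ωB97M-V/def2-TZVP. Does a surrounding medium change the picture? At B3LYP-D3(BJ)/def2-SVP, in electronic energy, the SMD (solvation model based on density) continuum model of acetonitrile in place of the gas phase moves the barrier, counted from the reactant at its lowest located minimum, by 0.5 kcal/mol: the two values count as about the same. And where does the step end? The path closes with a -64.3 kcal/mol reaction energy between the minima at the two ends of the path, in electronic energy at ωB97M-V/def2-TZVP//B3LYP-D3(BJ)/def2-SVP in the gas phase.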